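A furan ring, a methyl group and a silicon carrying two methyl groups and one hydrogen are what sit on or next to the reacting atoms of this reaction: `C/[C:7](=[CH:3]/[C:1](c1ccco1)=[O:6])[O:4][SiH:5](C)C>>C[C:7](/[CH:3]=[C:1](/c1ccco1)[O:6][SiH:5](C)C)=[O:4]`. The step drawn here, read from left to right, is a 1,5-shift of a silyl group between the two oxygens of a silyl enol ether of a 1,3-dicarbonyl compound.

The reactant holds a chain of five atoms, running from O4 through C7, C3 and C1 to O6, with Si5 attached at the O4 end. C7 carries the methyl group, a double bond to C3 and a single bond to O4. C3 carries one hydrogen and links C7 to C1. C1 carries the furan ring, joined through the ring carbon next to the ring oxygen, and a double bond to O6. O6 is bonded to C1 alone, so this end of the chain is a ketone. Si5 carries O4, the two methyl groups and the hydrogen. As drawn, O4 and C1 stand on the same side of the C3-C7 double bond, which places the two oxygens at the two ends of one curved chain.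

Silicon changes partner in this step: O4-Si5 breaks and O6-Si5 forms. The two methyl groups and the hydrogen stay on Si5. Along the chain, C3-C7 drops to a single bond, C1-C3 rises to a double bond, O6-C1 drops to a single bond and C7-O4 rises to a double bond.

The product is new in three places: C7 is now a ketone carbon bearing the methyl group, O6 bears the silicon, and C1 bears the furan ring on a double bond to C3, with O6 and C7 on the same side of that double bond.

Geometries from B3LYP-D3(BJ)/def2-SVP; on them electronic energies in the gas phase, barriers from the reactant at its lowest located minimum. 6.8 kcal/mol at B3LYP/def2-SVP, 6.7 kcal/mol at B3LYP-D3(BJ)/def2-SVP: this step's barrier moves by -0.1 kcal/mol between the two. Over 49 steps of the class, computed alike, that change has a median of -0.3 kcal/mol; its middle eight tenths run from -0.8 kcal/mol to +0.5 kcal/mol: this step lies inside that span. Between B3LYP/def2-SVP and B3LYP-D3(BJ)/def2-SVP the class's median move is small, -0.3 kcal/mol: on a next step of this class computed alike it is the allowance that counts: 0.8 kcal/mol around the barrier at B3LYP/def2-SVP with the median added, as in eight of ten or more of these steps. On this step itself 6.8 kcal/mol with the median added gives 6.5 kcal/mol, 0.2 kcal/mol from the 6.7 kcal/mol at B3LYP-D3(BJ)/def2-SVP: within that allowance.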